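Which groups sit at the reacting atoms of `C[C:7](=[O:6])/[CH:5]=[C:1](/c1ccc(C#N)cc1)[CH3:3]>>C/[C:7]([OH:6])=[CH:5]/[C:1](c1ccc(C#N)cc1)=[CH2:3]`? C7 is a carbonyl carbon: it bears O6 through a double bond, a methyl group and C5. C5 bears one hydrogen and is double-bonded to C1. C1 bears a benzene ring with a cyano group para to it, and also the methyl carbon C3, whose three hydrogens include H3.

As drawn, from left to right, this step is a [1,5] sigmatropic shift of hydrogen from a methyl group, cis to the carbonyl group, to the oxygen of an enone or enal, giving a dienol.

Which bonds change between these atoms? The C3-H3 bond breaks and the H3-O6 bond forms. Along the chain of heavy atoms, C3-C1 rises to a double bond, C1-C5 drops to a single bond, C5-C7 rises to a double bond, and C7-O6 drops to a single bond.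

What is new in the product `[CH2:3]=[C:1](/[CH:5]=[C:7](/C)[OH:6])c1ccc(C#N)cc1`? O6 now bears the former H3 as a hydroxyl group on C7, and C3 is a methylene end on C1. The new double bonds C3-C1 and C5-C7 are linked through the single bond C1-C5.

In this class one molecule passes through the saddle point; its barriers here are measured from the reactant at its lowest located minimum, at B3LYP-D3(BJ)/def2-SVP, gas phase, on that level's own geometries and harmonic frequencies. To the electronic barrier is added the change in zero-point energy, the energy that a molecule's vibrations keep even at absolute zero. This step's barrier goes from 28.0 kcal/mol in electronic energy to 25.3 kcal/mol with zero-point energy: by -2.7 kcal/mol. 225 steps of the class are counted: their median correction is -2.6 kcal/mol, and four of five run from -2.8 kcal/mol to -2.5 kcal/mol; this step's correction lies inside that range. A margin of 0.2 kcal/mol around the electronic barrier less 2.6 kcal/mol took in at least four in five of these steps: keep it for a further step. The rule's answer for this step is 25.4 kcal/mol, the calculated barrier 25.3 kcal/mol; they part by 0.1 kcal/mol: inside the margin.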